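`CC(=O)O[C@H:7]1[CH:2]=[C:5](C)[O:4]1>>CC(=O)O/[CH:7]=[CH:2]/[C:5](C)=[O:4]`

`C[C:5]1=[CH:2][C@@H:7](c2ccncc2)[O:4]1>>C[C:5](/[CH:2]=[CH:7]/c1ccncc1)=[O:4]`

Read from left to right, both reactions drawn here are of one class: each is a four-electron ring opening of a 2H-oxete.

The single change between the two structures is the group on C7: an acetoxy group, bonded through its ester oxygen, in the acetoxy member, and a 4-pyridyl group, bonded through a ring carbon, in the 4-pyridyl member. Each reactant is a four-membered ring of three carbons and one oxygen. Going round the ring, the atoms run O4, C5, C2, C7 and back to O4. C5 carries a methyl group and is double-bonded to C2, which carries one hydrogen. C7 is the saturated ring carbon and carries one hydrogen besides the changed group. In both reactions O4-C7 breaks and the ring opens. No new bond forms between atoms that were apart. O4-C5 rises to a double bond, C2-C7 rises to a double bond, and C5-C2 drops to a single bond. The changed group therefore sits directly on an atom that loses a bond. Each product is an open chain: a methyl ketone with C5 as its carbonyl carbon, and a trans double bond between C2 and C7, with the changed group still on C7.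

Which barrier is the lower is said only for gaps over 1.0 kcal/mol; no structure is optimised anew in the solvent model: the geometries are the gas-phase ones; for either member a barrier is the height above the reactant at its lowest located minimum; electronic energy and the level B3LYP-D3(BJ)/def2-SVP hold for every barrier here.

The acetoxy member comes to a barrier of 17.2 kcal/mol in the gas phase, the 4-pyridyl member to one of 19.9 kcal/mol; the acetoxy member's is the lower by 2.7 kcal/mol.

In a conductor-like polarizable continuum model of acetonitrile one finds a barrier of 16.3 kcal/mol for the acetoxy member and of 19.0 kcal/mol for the 4-pyridyl member; between the two lies a gap of 2.7 kcal/mol, the acetoxy member being the lower.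

Between the gas phase and the conductor-like model of acetonitrile the two barriers move by -0.9 kcal/mol (the acetoxy member) and -0.9 kcal/mol (the 4-pyridyl member): taken as the 4-pyridyl member's barrier less the acetoxy member's, the gap is +2.7 kcal/mol before the change and after, no move to the tenth.

Among 368 counted pairs that 264 reactions of the class form, a gap moves by 0.4 kcal/mol in the median where a barrier moves by 1.8 kcal/mol (sizes alone), and by 0.9 kcal/mol or less in eight pairs of ten; where the gap is called in the gas phase, in 296 pairs, the order holds in the conductor-like model of acetonitrile in 287, turns in none and is too close to call in 9; this pair is one of those counted.

Where a further pair of the class comes in, the gap in the gas phase stands for the gap in the conductor-like model of acetonitrile, give or take 0.9 kcal/mol in eight cases of ten; a barrier by itself moves by 1.8 kcal/mol in the median, at least twice as far as a gap (0.4 kcal/mol); none of these numbers says how accurate the continuum model is.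

Here the gap moves by 0.0 kcal/mol and so lies within the 0.9 kcal/mol that eight of ten keep; the order of the two holds, with the acetoxy member the lower in the gas phase as in the conductor-like model of acetonitrile.

How often such an estimate holds was counted on some computed cases of the class; for further cases it may hold less often.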